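`CC(=O)[C@@:2](C)([CH3:1])[S@@:7](C)=[O:4]>>CC(=O)[C:2](C)=[CH2:1].C[S:7][OH:4]`

`CC(C)[C@@:2](C)([CH3:1])[S@@:7](C)=[O:4]>>CC(C)[C:2](C)=[CH2:1].C[S:7][OH:4]`

Read from left to right, both reactions drawn here are of one class: each is a sulfoxide syn elimination.

What stays the same in both reactions is the sulfoxide core. Sulfur S7 carries a methyl group and the oxygen O4, and its third bond runs to C2. C2 also holds two methyl groups, one of which is C1 with its hydrogen H1, and a fourth substituent. In each reaction the H1-O4 bond forms, the H1-C1 bond and the C2-S7 bond break, C1-C2 rises to a double bond, and S7-O4 drops to a single bond. The one group that is changed is that fourth substituent: an acetyl group in the acetyl member, an isopropyl group in the isopropyl member. It stands directly on C2, a reacting atom, and none of its own atoms takes part in a bond that forms or breaks. Each reaction gives methanesulfenic acid, in which S7 carries a methyl group and O4, and O4 carries the former H1. The second product is an alkene whose C2 holds a methyl group and the changed group.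

For either member a barrier is the height above the reactant at its lowest located minimum; which barrier is the lower is said only for gaps over 1.0 kcal/mol; all barriers here are electronic energies in the gas phase; each structure is the one optimised at B3LYP-D3(BJ)/def2-SVP, whatever the level of its energy.

The acetyl member's barrier stands at 20.3 kcal/mol and the isopropyl member's at 20.7 kcal/mol at B3LYP-D3(BJ)/def2-SVP: the two lie 0.4 kcal/mol apart, too close to call.

At B3LYP-D3(BJ)/def2-TZVP, the acetyl member has a barrier of 26.3 kcal/mol and the isopropyl member one of 27.4 kcal/mol; between the two lies a gap of 1.1 kcal/mol, the acetyl member being the lower.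

Set against B3LYP-D3(BJ)/def2-SVP, B3LYP-D3(BJ)/def2-TZVP moves the acetyl member's barrier by +6.0 kcal/mol and the isopropyl member's by +6.7 kcal/mol; the isopropyl member's barrier less the acetyl member's makes a gap of +0.4 kcal/mol before the change and of +1.1 kcal/mol after, a move of 0.7 kcal/mol.

Over 74 counted pairs, made of 69 reactions of this class, a barrier's move has a median size of 6.2 kcal/mol, a gap's move one of 0.7 kcal/mol, and eight of ten gaps move by no more than 1.5 kcal/mol; of the 59 pairs whose gap is called at B3LYP-D3(BJ)/def2-SVP, the order is kept at B3LYP-D3(BJ)/def2-TZVP by 54, turned round by none and too close to call for 5; this pair is one of those counted.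

When a further pair of the class is taken up, the gap at B3LYP-D3(BJ)/def2-SVP carries over to B3LYP-D3(BJ)/def2-TZVP as it is, within 1.5 kcal/mol in eight cases of ten; the barriers themselves move at least twice as far: 6.2 kcal/mol in the median against 0.7 kcal/mol; what is counted is how the change of level carries through a pair, not the error of either level.

For this pair the gap's move is 0.7 kcal/mol: within the 1.5 kcal/mol of eight in ten; at B3LYP-D3(BJ)/def2-SVP the two are too close to call; at B3LYP-D3(BJ)/def2-TZVP the acetyl member has the lower barrier.

How often such an estimate holds was counted on some computed cases of the class; for further cases it may hold less often.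

B3LYP-D3(BJ)/def2-TZVP puts the barriers too low: on the same geometries ωB97M-V/def2-TZVP gives 33.3 kcal/mol for the acetyl member and 33.5 kcal/mol for the isopropyl member.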